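Look at the step as drawn: `C[C:9]1=[CH:7]C[CH:2]=[CH:1]1.c1coc([CH:4]=[O:5])n1>>C[C:9]1=[CH:1][C@H:2]2C[C@@H:7]1[C@@H:4](c1ncco1)[O:5]2`. In the five-membered ring of the diene, C9 carries the methyl group and C7 is its double-bond neighbour. C7 also stands next to the ring methylene, and C2, on the other side of that methylene, is doubly bonded to C1. On the aldehyde, C4 is the carbonyl carbon, O5 is its oxygen, and the oxazole ring hangs on C4.

What must change? C7-C4 forms and C2-O5 forms. C9-C1 rises to a double bond, C7-C9 drops to a single bond, C1-C2 drops to a single bond, and C4-O5 drops to a single bond. As drawn, from left to right, this step is a hetero-Diels-Alder reaction of a diene with a heterodienophile. At the transition state the reacting atoms form a ring of six atoms, and the path is endo.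

What would you expect from the structures alone? The forecaster reasoned that the diene would be electron-rich and that the oxazole would make C4 a better electrophile. It reasoned that the locked ring of the diene should keep the conformational cost small. Even so, the forecaster expected the carbonyl group to be a poor partner because its carbon-oxygen double bond should be strong. The forecaster reasoned that two pi bonds would be traded for two sigma bonds. It reasoned that one of them would be the carbonyl and that its conjugation with the oxazole would be lost. It expected the step to release less energy than an all-carbon cycloaddition would.

For everything below, unless something else is named, barriers are counted from the separated molecules and given in electronic energy, in the gas phase, at ωB97M-V/def2-TZVP//B3LYP-D3(BJ)/def2-SVP. How high is the saddle point? The calculation gives a barrier of 14.2 kcal/mol in electronic energy above the separated molecules at ωB97M-V/def2-TZVP//B3LYP-D3(BJ)/def2-SVP in the gas phase. The blind forecast of 21.0 kcal/mol for the barrier in electronic energy above the separated molecules at ωB97M-V/def2-TZVP//B3LYP-D3(BJ)/def2-SVP in the gas phase was 6.8 kcal/mol too high.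

From where do you count? The two partners also form a complex, and from that minimum you get a barrier of 20.8 kcal/mol in electronic energy above the complex of the two partners at ωB97M-V/def2-TZVP//B3LYP-D3(BJ)/def2-SVP in the gas phase. How far apart do the two zeros lie? Counted from the complex of the two partners the barrier in electronic energy at B3LYP-D3(BJ)/def2-SVP in the gas phase is 9.0 kcal/mol higher than counted from the separated molecules. Keep basis-set superposition in mind: with a double-zeta basis, partners that sit close use each other's basis functions, so the complex and the saddle point both come out a few kcal/mol too low relative to the separated molecules.

Now keep the structures and change the method. Level after level on the same structures (the saddle point and the minima on both sides, from B3LYP-D3(BJ)/def2-SVP), the barrier in electronic energy above the separated molecules in the gas phase reads 12.0 kcal/mol at B3LYP-D3(BJ)/def2-SVP, 11.6 kcal/mol at M06-2X/6-31G(d), 15.3 kcal/mol at ωB97X-D/6-311+G(d,p), 13.7 kcal/mol at ωB97X-D/def2-SVP and 14.2 kcal/mol at ωB97M-V/def2-TZVP. What does each change do to the reference value? Take the first case: set against B3LYP-D3(BJ)/def2-SVP, M06-2X/6-31G(d)//B3LYP-D3(BJ)/def2-SVP moves the barrier, counted from the separated molecules, by 0.4 kcal/mol: the two values count as about the same; both barriers are in electronic energy in the gas phase. Next, set against B3LYP-D3(BJ)/def2-SVP, ωB97X-D/6-311+G(d,p)//B3LYP-D3(BJ)/def2-SVP raises the barrier, counted from the separated molecules, by 3.3 kcal/mol; both barriers are in electronic energy in the gas phase. Then, set against B3LYP-D3(BJ)/def2-SVP, ωB97X-D/def2-SVP//B3LYP-D3(BJ)/def2-SVP raises the barrier, counted from the separated molecules, by 1.7 kcal/mol; both barriers are in electronic energy in the gas phase.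

Now surround the molecules with a continuum. The barrier, counted from the separated molecules, moves by 0.5 kcal/mol on the way from the gas phase into a conductor-like polarizable continuum model of acetonitrile, at B3LYP-D3(BJ)/def2-SVP, in electronic energy: the two values count as about the same. Next, the barrier, counted from the separated molecules, moves by 0.3 kcal/mol on the way from the gas phase into the SMD (solvation model based on density) continuum model of acetonitrile, at B3LYP-D3(BJ)/def2-SVP, in electronic energy: the two values count as about the same. Change the medium: the barrier, counted from the separated molecules, moves by 0.2 kcal/mol on the way from the gas phase into a conductor-like polarizable continuum model of toluene, at B3LYP-D3(BJ)/def2-SVP, in electronic energy: the two values count as about the same. And finally, the barrier, counted from the separated molecules, moves by 0.9 kcal/mol on the way from the gas phase into the SMD (solvation model based on density) continuum model of toluene, at B3LYP-D3(BJ)/def2-SVP, in electronic energy: the two values count as about the same.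

Where does the step lead? The path has a -1.8 kcal/mol reaction energy in electronic energy between the minima at the two ends of the path at B3LYP-D3(BJ)/def2-SVP in the gas phase. It also has a -8.0 kcal/mol reaction energy in electronic energy between the minima at the two ends of the path at ωB97M-V/def2-TZVP//B3LYP-D3(BJ)/def2-SVP in the gas phase. The two sides show a -14.6 kcal/mol reaction energy in electronic energy between the separate, relaxed molecules of the two sides at ωB97M-V/def2-TZVP//B3LYP-D3(BJ)/def2-SVP in the gas phase. The blind forecast of -9.0 kcal/mol for the reaction energy in electronic energy between the separate, relaxed molecules of the two sides at ωB97M-V/def2-TZVP//B3LYP-D3(BJ)/def2-SVP in the gas phase was 5.6 kcal/mol too high.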